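`C[C:1]1=[C:8](c2ccccc2F)[CH2:3][N:6]=[N:4][CH2:7]1>>C[C:1]([C:8](c1ccccc1F)=[CH2:3])=[CH2:7].[N:6]#[N:4]`

`C[C:1]1=[C:8](F)[CH2:3][N:6]=[N:4][CH2:7]1>>C[C:1]([C:8](F)=[CH2:3])=[CH2:7].[N:6]#[N:4]`

The two reactions drawn here belong to one class: read from left to right, each is a retro-Diels-Alder loss of dinitrogen from a 3,6-dihydropyridazine to a diene.

Single change between the two drawings: C8 carries a 2-fluorophenyl group in the 2-fluorophenyl member and a lone fluorine atom in the fluoro member. Everything else is drawn identically. Note for later: in that ring substituent, the fluorine sits on the ring carbon next to the one attached to C8.

Each reactant is a six-membered ring of four carbons and two nitrogens, with one carbon-carbon double bond and one nitrogen-nitrogen double bond. Walking round it: C1, which bears a methyl group, then C8, C3, N6, N4, C7, and back to C1.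

Same bond changes in both members: C3-N6 breaks and C7-N4 breaks. C3-C8 rises to a double bond, C1-C7 rises to a double bond, and C8-C1 drops to a single bond. N6 and N4 stay joined and leave the ring as dinitrogen, their bond drawn triple.

The varied group sits on C8, which keeps all three of its neighbours: no bond at C8 breaks. C8 is bonded directly to C3, one of the two carbons that gives up a bond to nitrogen; C7, the other one, is two bonds away, through C1.

Products in each case: dinitrogen and an open-chain diene, with C3 and C7 as its methylene ends, the methyl group on C1 and the varied group on C8.

Every barrier below is computed at B3LYP-D3(BJ)/def2-SVP in the gas phase; one set of geometries, from B3LYP-D3(BJ)/def2-SVP, serves both kinds of energy, and the harmonic frequencies come from there too; no lower barrier is named where the two lie within 1.0 kcal/mol; both members' barriers are counted from the reactant at its lowest located minimum; for the free energies every molecule counts as an ideal gas at 1 atm and 298.15 K.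

In electronic energy one finds a barrier of 11.6 kcal/mol for the 2-fluorophenyl member and of 10.7 kcal/mol for the fluoro member, a gap of 0.9 kcal/mol: too close to call.

The 2-fluorophenyl member's barrier stands at 9.7 kcal/mol and the fluoro member's at 8.1 kcal/mol in free energy, a gap of 1.6 kcal/mol with the fluoro member as the lower.

From electronic energy to free energy the 2-fluorophenyl member's barrier moves by -1.9 kcal/mol and the fluoro member's by -2.6 kcal/mol; the fluoro member's barrier less the 2-fluorophenyl member's makes a gap of -0.9 kcal/mol before the change and of -1.6 kcal/mol after, a move of 0.7 kcal/mol.

Over 315 counted pairs, made of 253 reactions of this class, the median size of a barrier's move is 1.8 kcal/mol, that of a gap's move 0.4 kcal/mol; 0.7 kcal/mol or less holds for eight of ten gaps; among the 144 pairs with a called gap in electronic energy the order is the same in free energy for 120, the other way round for none and too close to call for 24; this pair is one of those counted.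

With a further pair of the class in view, what the gap is in electronic energy serves as the estimate in free energy, and 0.7 kcal/mol is what eight of ten keep within; a single barrier is another matter: its median move, 1.8 kcal/mol, is at least twice the gap's, 0.4 kcal/mol; these numbers are on the change of the kind of energy alone, not on how true the harmonic treatment is.

The gap of this pair moves by 0.7 kcal/mol, which lies within the 0.7 kcal/mol of eight in ten; and an order that cannot be called in electronic energy is called in free energy: the lower barrier is the fluoro member's.

How often such an estimate holds was counted on some computed cases of the class; for further cases it may hold less often.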